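Start with me at the reactant end of the path, and keep the whole step in front of you: `CS[C:5](=[S:6])[O:1][CH2:7]/[CH:8]=[CH:9]/CC(C)C>>CS[C:5]([S:6][C@H:9](CC(C)C)[CH:8]=[CH2:7])=[O:1]`. As drawn, from left to right, this step is a [3,3] rearrangement of an O-allylic thiono compound to the S-allylic thiolo compound, drawn as one step.

Read the left side atom by atom. C5 carries a methylthio group, a double bond to S6 and a single bond to O1. O1 is joined to the methylene carbon C7, C7 is joined to C8, and C8 carries a double bond to C9. C9 bears a branched alkyl chain.

Now read the right side. S6 is bonded to C9, C7 is a terminal methylene carbon with a double bond to C8, and C5 carries a double bond to O1. You can list the changes from those two drawings. S6-C9 forms. O1-C7 breaks. C5-O1 rises to a double bond, and S6-C5 drops to a single bond. C7-C8 rises to a double bond, and C8-C9 drops to a single bond. C9 is a stereocentre in the drawn product, and the methylthio group stays on C5 on both sides.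

Settle the terms with me now. Unless something else is named, barriers are counted from the minimum at the reactant end of the path and given in electronic energy, in the gas phase, at B3LYP-D3(BJ)/def2-SVP. For the other quantity you will meet, bond orders are Wiberg bond orders in the IAO basis.

Put your finger on S6-C9 and on O1-C7. The point at 2% of the stretch of the path in which the bonds change has an electronic energy at B3LYP-D3(BJ)/def2-SVP in the gas phase of 14.7 kcal/mol above the minimum at the reactant end of the path, with 2.81 Å for S6-C9 (bond order 0.05), 1.52 Å for O1-C7 (0.82).

Where does the transition state lie? The transition state is reached at 34% of the stretch of the path in which the bonds change. The reacting atoms there form a ring of six atoms, S6, C5, O1, C7, C8 and C9, in a boat shape.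

How high does that saddle point stand? The calculation gives a barrier of 24.5 kcal/mol at B3LYP-D3(BJ)/def2-SVP in the gas phase, in electronic energy, above the minimum at the reactant end of the path. Right beside it stands a barrier of 30.0 kcal/mol at ωB97M-V/def2-TZVP//B3LYP-D3(BJ)/def2-SVP in the gas phase, in electronic energy, above the minimum at the reactant end of the path.

How far have the bond orders moved at that saddle point? At the transition state the two forming and breaking bonds stand, on average, at 44% of their change in bond order; under 40% counts as early and over 60% as late, so it is central; the per cent of the stretch measures something else, the place on the way.

Now set S6-C9 and O1-C7 against each other. Do they change together, or one after the other? Along the path S6-C9 lags behind O1-C7. Where does each of them reach half of its change? O1-C7 reaches half of its change at 29% of the stretch of the path in which the bonds change, and S6-C9 reaches half of its change at 50% of that stretch. Along the path the bonds change in one stage.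

Return to S6-C9 and O1-C7 and read them again. The point at 99% of the stretch of the path in which the bonds change has an electronic energy at B3LYP-D3(BJ)/def2-SVP in the gas phase of 8.1 kcal/mol above the minimum at the reactant end of the path, with 2.02 Å for S6-C9 (bond order 0.85), 2.59 Å for O1-C7 (0.02).

The point at 99% of that stretch is not the path's end: its energy stands 15.4 kcal/mol above the minimum at the product end of the path. For the whole step, the calculation gives a -7.3 kcal/mol reaction energy at B3LYP-D3(BJ)/def2-SVP in the gas phase, in electronic energy, between the minima at the two ends of the path.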